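Two bonds are at stake in `C/[N:9]=[CH:5]/[O:3][c:2]1ccc(-c2cccc(Cl)c2)cn1>>C[N:9]([CH:5]=[O:3])[c:2]1ccc(-c2cccc(Cl)c2)cn1`: C2-N9 has to form and C2-O3 has to break. As drawn, from left to right, this step is a Chapman rearrangement.

Which atoms take part? C2 is a carbon of the six-membered ring, and it stands next to the ring nitrogen. In the reactant `C/[N:9]=[CH:5]/[O:3][c:2]1ccc(-c2cccc(Cl)c2)cn1` it carries O3, which leads through C5 to N9, and N9 bears the methyl group. So O3, C5 and N9 make a chain of three atoms hanging from C2, and C2 has to exchange one end of that chain for the other. In the product `C[N:9]([CH:5]=[O:3])[c:2]1ccc(-c2cccc(Cl)c2)cn1`, N9 carries C2, C5 and the methyl group, and C5 with O3 makes up a formyl group. C5-N9 drops to a single bond, and O3-C5 rises to a double bond. The ring that carries the chlorine keeps all its bonds as drawn.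

How high is the barrier to this exchange, and what does the answer owe to the level at which it is taken? The saddle point and the minima on both sides were optimised at B3LYP-D3(BJ)/def2-SVP, and every other level is a single point on those structures. The level is B3LYP-D3(BJ)/def2-SVP in the gas phase, the energies are given in electronic energy and a barrier is counted from the reactant at its lowest located minimum, unless something else is named.

What does another level do to the barrier on these structures? Start with B3LYP-D3(BJ)/6-31G(d), which swaps the basis set. From B3LYP-D3(BJ)/def2-SVP to B3LYP-D3(BJ)/6-31G(d)//B3LYP-D3(BJ)/def2-SVP the barrier, counted from the reactant at its lowest located minimum, moves by 0.2 kcal/mol: the two values count as about the same; both barriers are in electronic energy in the gas phase. Then comes M06-2X/def2-TZVP, with its own functional and its own basis set. From B3LYP-D3(BJ)/def2-SVP to M06-2X/def2-TZVP//B3LYP-D3(BJ)/def2-SVP the barrier, counted from the reactant at its lowest located minimum, rises by 2.7 kcal/mol; both barriers are in electronic energy in the gas phase.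

How high, then, is the barrier at each of the three levels? One set of structures, the saddle point and the minima on both sides as optimised at B3LYP-D3(BJ)/def2-SVP, gives a barrier in electronic energy above the reactant at its lowest located minimum in the gas phase of 39.5 kcal/mol at B3LYP-D3(BJ)/def2-SVP, 39.7 kcal/mol at B3LYP-D3(BJ)/6-31G(d) and 42.2 kcal/mol at M06-2X/def2-TZVP.

The two ends of the path remain. How does the product stand against the reactant at each level? Taking the levels in the same order, the step has a reaction energy of -24.0 kcal/mol in electronic energy between the reactant and the product, each at its lowest located minimum at B3LYP-D3(BJ)/def2-SVP in the gas phase. The same minima, with the basis set swapped, give a reaction energy of -22.2 kcal/mol in electronic energy between the reactant and the product, each at its lowest located minimum at B3LYP-D3(BJ)/6-31G(d)//B3LYP-D3(BJ)/def2-SVP in the gas phase. Last comes a reaction energy of -21.6 kcal/mol in electronic energy between the reactant and the product, each at its lowest located minimum at M06-2X/def2-TZVP//B3LYP-D3(BJ)/def2-SVP in the gas phase.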